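The forecaster thought the lactone ring was the place to start when it saw the two structures. We write them on the board as one reaction, with every reacting carbon numbered: `O=c1o[cH:6][cH:9][cH:2][cH:3]1.COC(OC)[CH:4]=[CH2:7]>>COC(OC)[C@H:4]1[C@H:6]2OC(=O)[C@H:3]([CH:2]=[CH:9]2)[CH2:7]1`. The step drawn here, read from left to right, is a Diels-Alder reaction of a 2-pyrone with an alkene. Let us name the players. Partner A is `O=c1[cH:3][cH:2][cH:9][cH:6]o1`, which bears C2, C3, C6 and C9, and partner B is `[CH2:7]=[CH:4]C(OC)OC`, which bears C4 and C7.

We walk around partner A with a marker. C6 carries the ring oxygen and C3 carries the carbonyl carbon, while C9 and C2 lie between them. In partner B, C7 is the methylene end and C4 carries the carbon with the two methoxy groups. The drawing asks for two new bonds, C3-C7 and C6-C4. C2-C9 rises to a double bond, while C3-C2, C9-C6 and C7-C4 each drop to a single bond. The ring oxygen and the carbonyl carbon stay in place and end up as a bridge between C6 and C3. The product we are heading for is `COC(OC)[C@@H]1C[C@H]2C=C[C@@H]1OC2=O`.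

Now we go back to the forecaster's reasoning, with only these structures in hand. The forecaster reasoned that the ring of partner A would have to give up its delocalization on the way to the product. It expected that loss to raise the barrier, and it guessed the height from that. The forecaster pictured C7 as an unsubstituted terminal carbon that should meet C3 in the shorter of the two new bonds. It expected C6-C4 to be the longer one because both of its carbons carry substituents. It judged that the transition state would be central, with the system sitting midway along the path.

With that on the board we turn to the calculation. We start with the geometry of the saddle point, one new bond at a time. The calculation has a C3-C7 distance of 2.25 Å at the transition state. The forecast of 2.20 Å for C3-C7 is 0.05 Å shorter than the calculated value and counts as a hit. The other new bond shows a C6-C4 distance of 2.18 Å. The forecast of 2.40 Å for C6-C4 is 0.22 Å longer than the calculated value. Put on one line, C3-C7 at the transition state, 2.25 Å, is longer than C6-C4, 2.18 Å. The blind forecast that C3-C7 would be the shorter new bond and C6-C4 the longer does not hold. As a yardstick we also want a C3-C7 distance of 1.56 Å at the product end of the path and a C6-C4 distance of 1.55 Å.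

For the next stretch of the board, charges are IAO charges and bond orders are Wiberg bond orders in the IAO basis, at B3LYP-D3(BJ)/def2-SVP. How far has each new bond come? We find a bond order of 0.37 for C3-C7 at the transition state and a bond order of 0.38 for C6-C4. C3-C7 has covered 38% of the way to its product bond order, and C6-C4 has covered 40% of the way to its product bond order. On average the two forming bonds stand at 39% of their change in bond order. The blind forecast that the transition state would be central does not hold: the transition state is early. Between the two new bonds, C6-C4 and C3-C7 are about equally far along at the transition state. Alongside that we note a synchronicity of 0.98 at the transition state. The path runs in one stage.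

What about the bonds that were already there? Inside partner A we see a bond order of 1.49 for C2-C9 at the transition state, a bond order of 1.37 for C3-C2 and a bond order of 1.35 for C9-C6. Partner B brings a bond order of 1.48 for C7-C4. Does charge cross between the two molecules at this point? Partner B has given up 0.03 e of charge at the transition state, and partner A has taken up 0.03 e of charge at the transition state.

Now we can ask what all of this costs in energy. What follows is enthalpy at ωB97M-V/def2-TZVP on geometries from B3LYP-D3(BJ)/def2-SVP in the gas phase wherever nothing else is named, with each barrier counted from the complex of the two partners. The step as a whole carries a -25.6 kcal/mol reaction energy in enthalpy between the minima at the two ends of the path at ωB97M-V/def2-TZVP//B3LYP-D3(BJ)/def2-SVP in the gas phase. Next comes the price of getting each molecule into shape for the saddle point. The electronic distortion energy of partner B at B3LYP-D3(BJ)/def2-SVP in the gas phase, 10.7 kcal/mol, is smaller than that of partner A, 20.9 kcal/mol. Against those costs stands an electronic interaction energy of -18.7 kcal/mol between the two distorted partners at the transition state at B3LYP-D3(BJ)/def2-SVP in the gas phase. The 20.9 kcal/mol of electronic energy to distort partner A, the 10.7 kcal/mol of electronic energy to distort partner B and the electronic interaction energy of -18.7 kcal/mol between them add up to the barrier of 12.9 kcal/mol in electronic energy above the separated molecules at B3LYP-D3(BJ)/def2-SVP in the gas phase. The height we came for is a 24.3 kcal/mol barrier in enthalpy above the complex of the two partners at ωB97M-V/def2-TZVP//B3LYP-D3(BJ)/def2-SVP in the gas phase. The blind forecast of 25.0 kcal/mol for the barrier in enthalpy above the complex of the two partners at ωB97M-V/def2-TZVP//B3LYP-D3(BJ)/def2-SVP in the gas phase lies 0.7 kcal/mol over the calculated value and counts as a hit.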